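`C[C:9]1=[N+:8]([CH3:1])[C@@H]1[C-:7]=O`

A: Two bonds carry this step. C1-N8 breaks and C1-C7 forms. The reaction as drawn is `C[C:9]1=[N+:8]([CH3:1])[C@@H]1[C-:7]=O>>C[C:9]1=[N:8]C1[C:7](=O)[CH3:1]`.

B: Let me read the reactant, `C[C:9]1=[N+:8]([CH3:1])[C@@H]1[C-:7]=O`. N8 sits in a three-membered ring, is drawn with a positive formal charge and holds the methyl carbon C1. C7 is drawn with a negative formal charge, carries the oxygen by a double bond, and hangs on the ring carbon next to N8.

A: Yes. In the product, `C[C:9]1=[N:8]C1[C:7](=O)[CH3:1]`, the methyl group stands on C7, which makes an acetyl group on the ring. N8 is drawn neutral, and the three-membered ring is still there. The formal charges are gone.

B: So a methyl group passes from nitrogen to carbon within one molecule. What do we ask of the path?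

A: Three things. Where does the transition state lie along the bond changes? How high is the barrier? And where do the two bonds stand at the top and at the product end?

B: Before any figure, say what your figures mean.

A: For the bonds, by bond order is meant the Wiberg bond order in the IAO basis, by charge the IAO charge. For the energies, the level is B3LYP-D3(BJ)/def2-SVP in the gas phase and the energies are given in electronic energy, unless something else is named; a barrier is counted from the minimum at the reactant end of the path.

B: Then start at the top of the path. What matters there is how C1 is held between N8 and C7.

A: In the calculation, at 26% of the stretch of the path in which the bonds change the electronic energy at B3LYP-D3(BJ)/def2-SVP in the gas phase is 17.2 kcal/mol above the minimum at the reactant end of the path, with C1-C7 at 2.38 Å (bond order 0.27), C1-N8 at 1.88 Å (0.60).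

B: And the transition state itself, where is it placed?

A: Right beside that point: the transition state comes at 27% of the stretch of the path in which the bonds change. As a verdict on its position, judged by how far the bond changes have come, the transition state is early.

B: Does the methyl group rest anywhere on its way, or is this one continuous passage?

A: On that, the path runs in one stage.

B: You named two bonds. How does each of them progress?

A: For the bond to nitrogen, C1-N8 reaches half of its change at 32% of the stretch of the path in which the bonds change. For the bond to carbon, C1-C7 reaches half of its change at 44% of that stretch.

B: I will let those two statements stand as they are. Now the height of the climb.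

A: The path's own top corresponds to a barrier of 17.2 kcal/mol in electronic energy above the minimum at the reactant end of the path at B3LYP-D3(BJ)/def2-SVP in the gas phase. Single points on the same geometries yield a barrier of 14.7 kcal/mol in electronic energy above the minimum at the reactant end of the path at ωB97M-V/def2-TZVP//B3LYP-D3(BJ)/def2-SVP in the gas phase.

B: Then go to the product end. The thing to look at is whether C1 has settled on C7, and what remains between C1 and N8.

A: Close to the end of the stretch, at 99% of the stretch of the path in which the bonds change the electronic energy at B3LYP-D3(BJ)/def2-SVP in the gas phase is 45.7 kcal/mol below the minimum at the reactant end of the path, with C1-C7 at 1.72 Å (bond order 0.90), C1-N8 at 2.53 Å (0.01).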